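Which bonds change in the step `C(O[C@@H:2]1[C@@H](O)[C@@H](O[C@@H](C)[C@H:9]1[O:5][C:4](C)=[O:8])Oc1ccc(cc1)CN=C=S)(=O)C>>[OH:8][C:4](C)=[O:5].O1[C@H]([CH:9]=[C:2]([C@@H](O)[C@@H]1Oc1ccc(CN=C=S)cc1)OC(=O)C)C`, and how high is its barrier?

In the reactant, the ring carbon C9 bears an acetate group through O5, and C4 of that group carries both O5 and the carbonyl oxygen O8. The neighbouring ring carbon C2 bears H2 and a second acetate group. The other ring neighbour of C9 bears a methyl group and the ring oxygen, and the other ring neighbour of C2 bears a hydroxyl group.

As drawn, the step is a loss of acetic acid from an acetate.

O8-H2 forms, while O5-C9 and C2-H2 break. C4-O8 becomes single, C4-O5 turns into a double bond, and C9-C2 rises to a double bond.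

From the structures alone, the forecaster reasoned that the carbon-oxygen cleavage would outpace the proton transfer. It pictured partial cationic character on C9 and negative charge on the departing acetate. It reasoned that this charge separation would be costly in the gas phase. The forecaster argued that the groups around C9 and C2 would support the positive charge poorly, and that twisting the ring would add some cost. It expected a partial offset from an acidified H2 and a conjugated enol ester. The forecaster concluded that the barrier should be pushed up on balance. It expected a stretched O5-C9 bond and an ionised leaving group at the saddle point. The forecaster pictured the proton in mid-transfer but closer to the basic oxygen O8.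

For the two bonds that break, the calculation gives an O5-C9 distance of 1.45 Å in the path's first minimum and C2-H2 measuring 1.09 Å at the path's start. Next comes the saddle point, with computed distances of 1.22 Å for O8-H2 and 1.98 Å for O5-C9 and 1.39 Å for C2-H2 at the transition state. The forming bond has its counterpart in O8-H2 measuring 0.98 Å at the path's end. Concerning the forming bond, the blind forecast of 1.25 Å for O8-H2 at the transition state was 0.03 Å too long. The forecast of 2.15 Å for O5-C9 was 0.17 Å too long.

Throughout, GFN2-xTB gave the Wiberg bond orders. The three bonds that form or break show O8-H2 with a bond order of 0.46 in the transition state, O5-C9 with a bond order of 0.32 and C2-H2 with a bond order of 0.37. Around C4 and between C9 and C2, the optimised structure has C4-O8 with a bond order of 1.39, C4-O5 with a bond order of 1.50 and C9-C2 with a bond order of 1.36.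

How large is the barrier? The origin of the geometries and energies is a neural network potential, OrbMol v2. The potential was built to copy ωB97M-V in def2-TZVPD. Each electronic energy holds a correction from a small network taught on related steps at the potential's target DFT level. Barriers start from the minimum at the start of the path, in gas-phase electronic energy. For this step the calculation shows a barrier of 48.5 kcal/mol. The blind guess of 51.0 kcal/mol for the barrier proved 2.5 kcal/mol too high. The balance of the step is a reaction energy of 5.7 kcal/mol from one end of the path to the other, the products lying together as one complex. The path was traced from a single starting conformer. Zero-point energy is not part of the electronic energies, and a hydrogen moves in this step. A hydrogen bond that is not drawn joins the former H2 to a bridging oxygen at the end.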